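On seeing `c12c[c:3]([Cl:6])c(-c3ccncc3)cc2cnc(n1)Nc1ccc(cc1)[C@@H](C)NC(C)=O.n1ccc[n-:9]1>>n1c2c(cnc1Nc1ccc(cc1)[C@H](NC(=O)C)C)cc([c:3](c2)-[n:9]1cccn1)-c1ccncc1.[Cl-:6]` the forecaster reasoned that in the gas phase the negative charge would stay on the nucleophile until it could spread into the ring system. What happens here is an attack by an anionic nucleophile at an aromatic carbon that bears a halogen. The forecaster thought that attack at C3 would send charge onto the two ortho carbons and the para ring-fusion carbon, and that the charge could reach the pyrimidine ring and its electronegative nitrogen from there. The forecaster judged this activation to be moderate. A chlorine on the pyrimidine ring itself would be much more activated, in the forecaster's view. The neighbouring pyridyl ring should withdraw some charge, but the forecaster expected a twist of that ring to limit the help. The forecaster thought the pyrazolide a soft, delocalised anion and no strong nucleophile in the gas phase. It thought chloride a good leaving group. The forecaster assumed that the anion would be bound to the anilino hydrogen or to aromatic hydrogens before attack. Part of that binding would have to be given up at the saddle point, and that loss should raise the barrier. The forecaster weighed this cost against the moderate activation and concluded what the free energy barrier should be. The forecaster expected the new bond between C3 and N9 to be largely formed at the transition state but long. It reasoned that charge would be gathering in the ring with expulsion of chloride only beginning, and it expected C3-Cl6 to be moderately stretched beyond its normal length.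

The calculation comes next. Gas-phase free energy (1 atm, 298 K, Grimme's treatment of low modes) is meant, counted from the complex of both partners. Both energies and geometries are those of a neural network potential named OrbMol v2. The step as drawn carries a -27.1 kcal/mol reaction energy, between the two end minima, the products lying together as one complex. For the attack of N9 on C3, the calculation shows a barrier of 17.1 kcal/mol. The blind guess of 20.0 kcal/mol for the barrier lies 2.9 kcal/mol over the calculated value. The start is one located arrangement of the partners, in one conformer, which need not be the lowest.

For the new bond, the optimised structures give C3-N9 measuring 1.42 Å at the product end of the path and C3-N9 measuring 2.00 Å in the transition structure. The forecast of 1.85 Å for C3-N9 is 0.15 Å shorter than the calculated value. GFN2-xTB supplied the Wiberg bond orders and the charges. The saddle point carries a C3-N9 bond order of 0.36 in the transition structure and a C3-Cl6 bond order of 0.92. The bond to chlorine shows C3-Cl6 at 1.75 Å at the reactant end of the path beside C3-Cl6 of length 1.77 Å at the transition state. The guess of 2.10 Å for C3-Cl6 is 0.33 Å longer than the calculated value. The potential imitates ωB97M-V/def2-TZVPD. A fit to DFT on steps of this kind lowered the energy of the saddle point by three tenths of a kcal/mol.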